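`C[N:1]=[C:3]=Nc1ccco1.C[C:2](=[O:4])[OH:8]`

Note to self, groups at the reacting atoms as drawn: a methyl group sits on N1, another methyl group sits on C2, and a furan ring, joined through the carbon next to its ring oxygen, sits on the nitrogen across C3 from N1: `C[N:1]=[C:3]=Nc1ccco1.C[C:2](=[O:4])[OH:8]>>C[NH:1]/[C:3](=N/c1ccco1)[O:4][C:2](C)=[O:8]`.

The step drawn here, read from left to right, is an addition of a carboxylic acid to a carbodiimide over a ring of six, giving the O-acylisourea.

The left side holds two molecules. One is the carbodiimide, with C3 as its central carbon and N1 as one of its two nitrogens. The other is acetic acid, with C2 as its carboxyl carbon, O4 as its carbonyl oxygen and O8 as its hydroxyl oxygen, the one carrying H8. The right side holds a single molecule, and nothing splits off. Two bonds are new there: N1-H8 and C3-O4. One bond is gone: O8-H8. H8 starts on O8 and ends on N1, where it stands beside the methyl group. N1-C3 drops to a single bond. O4-C2 drops to a single bond as well, and O4 now links C3 to C2. C2-O8 rises to a double bond, and O8 ends up as the carbonyl oxygen of the product.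

A single level serves throughout, B3LYP-D3(BJ)/def2-SVP in the gas phase, for geometries and harmonic frequencies too; each reaction energy is the difference between the separate, relaxed molecules of the two sides: what the product side has, less what the reactant side has; in this class two molecules become one. A correction of +2.3 kcal/mol leads from this step's reaction energy of -22.3 kcal/mol in electronic energy to -20.0 kcal/mol with zero-point energy. Every vibration keeps some energy even at absolute zero, its zero-point energy; where two molecules join, part of their translation and rotation turns into new vibrations, which add to the product side's zero-point energy. Over all 22,029 computed steps in which two molecules become one, whatever their class, none larger than 28 non-hydrogen atoms, the median of the corrections is +4.5 kcal/mol and four in five fall between +3.4 kcal/mol and +5.6 kcal/mol; a step of an unknown class can go by this: add 4.5 kcal/mol to its electronic reaction energy, give or take 1.1 kcal/mol. That count is mostly of cycloadditions, though, and a whole class of any kind can lie outside its margin. +2.6 kcal/mol is the median correction of 49 counted steps of this one class; four in five of them lie from +2.4 kcal/mol to +2.9 kcal/mol; the step told here stands under that range. On a further step of the class the estimate of the reaction energy with zero-point energy is its electronic reaction energy plus 2.6 kcal/mol, give or take 0.3 kcal/mol, that range's farthest reach from its median; a margin here is on the correction alone, not on the reaction energy's own accuracy. This step by the coarser rule: -17.8 kcal/mol, against -20.0 kcal/mol from the calculation, a gap of 2.2 kcal/mol, outside that rule's margin of 1.1 kcal/mol. The class's rule, worked likewise: -22.3 kcal/mol plus 2.6 kcal/mol gives -19.7 kcal/mol, 0.3 kcal/mol from the computed -20.0 kcal/mol, inside the class's margin of 0.3 kcal/mol; on this step the class's rule is the closer of the two; a step beyond the end of the class's range that lies nearer the median can still lie inside the class's margin, which is that range's longer side.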